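Notes to self on the step `CC(C)[C:8]12N[N:7]1[C:5](C)=[CH:3]2>>CC(C)[c:8]1[nH][n:7][c:5](C)[cH:3]1`. Reading the reactant `C[C:5]1=[CH:3][C:8]2(C(C)C)N[N:7]12` as drawn: C8 carries the isopropyl group and is bonded to C3, to N7 and to the nitrogen that bears a hydrogen. That nitrogen, C8 and N7 make a three-membered ring. N7 is also bonded to C5, which carries the methyl group and is doubly bonded to C3. C8, N7, C5 and C3 make a four-membered ring, and the two rings share the bond between C8 and N7.

In the product `C[c:5]1[cH:3][c:8](C(C)C)[nH][n:7]1` there is one five-membered ring, with the isopropyl group still on C8 and the methyl group still on C5. The only bond that has to go is the shared one: C8-N7 breaks. No bond forms. What is left of the two small rings is their outer edge, and the double bonds are redrawn around it.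

The saddle point and the minima on both sides were optimised at B3LYP-D3(BJ)/def2-SVP; every other level is a single point on those structures.

Questions I want answered before quoting any number for this step. How high is the barrier for opening C8-N7? What does each of the other levels give for it? How many kcal/mol lie between each of them and the geometry's own level?

Convention for these notes: unless something else is named, an energy here is an electronic energy at B3LYP-D3(BJ)/def2-SVP in the gas phase, and a barrier is counted from the minimum at the reactant end of the path.

For the barrier, with the saddle point and the minima on both sides kept as optimised at B3LYP-D3(BJ)/def2-SVP, the barrier in electronic energy above the minimum at the reactant end of the path in the gas phase comes to 23.5 kcal/mol at B3LYP-D3(BJ)/def2-SVP, 23.9 kcal/mol at B3LYP/def2-SVP, 26.8 kcal/mol at M06-2X/def2-TZVP and 25.0 kcal/mol at ωB97M-V/def2-TZVP.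

Reaction energies next, starting at the geometry's own level, where the calculation finds a -82.8 kcal/mol reaction energy in electronic energy between the minima at the two ends of the path at B3LYP-D3(BJ)/def2-SVP in the gas phase. Leaving out the correction term yields a -82.5 kcal/mol reaction energy in electronic energy between the minima at the two ends of the path at B3LYP/def2-SVP//B3LYP-D3(BJ)/def2-SVP in the gas phase. The next single point comes out as a -76.2 kcal/mol reaction energy in electronic energy between the minima at the two ends of the path at M06-2X/def2-TZVP//B3LYP-D3(BJ)/def2-SVP in the gas phase. The remaining one has a -75.8 kcal/mol reaction energy in electronic energy between the minima at the two ends of the path at ωB97M-V/def2-TZVP//B3LYP-D3(BJ)/def2-SVP in the gas phase.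

Now the shifts in the barrier, same order of levels. Set against B3LYP-D3(BJ)/def2-SVP, B3LYP/def2-SVP//B3LYP-D3(BJ)/def2-SVP moves the barrier, counted from the minimum at the reactant end of the path, by 0.5 kcal/mol, which counts as about the same, both in electronic energy in the gas phase. Set against B3LYP-D3(BJ)/def2-SVP, M06-2X/def2-TZVP//B3LYP-D3(BJ)/def2-SVP raises the barrier, counted from the minimum at the reactant end of the path, by 3.4 kcal/mol, both in electronic energy in the gas phase. Set against B3LYP-D3(BJ)/def2-SVP, ωB97M-V/def2-TZVP//B3LYP-D3(BJ)/def2-SVP raises the barrier, counted from the minimum at the reactant end of the path, by 1.6 kcal/mol, both in electronic energy in the gas phase.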